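Notes to self. Reactant end of the path, every bond still as drawn: `[CH3:1][OH:3].COC(=O)CC(C)(C)[CH:9]=[O:2]>>[CH2:1]=[O:3].COC(=O)CC(C)(C)[CH2:9][OH:2]`. As drawn, from left to right, this step is an uncatalysed transfer of two hydrogens from an alcohol to a carbonyl group.

Left of the arrow are two molecules. In `[CH3:1][OH:3]` the carbon C1 carries the oxygen O3; H1 is bonded to C1 and H3 to O3. In `COC(=O)CC(C)(C)[CH:9]=[O:2]` the aldehyde carbon C9 carries O2 through a double bond. C9 is joined to a carbon with two methyl groups, and that carbon is linked through one methylene group to a methyl ester. Right of the arrow stand `C=O` and `COC(=O)CC(C)(C)CO`.

Now the drawn changes. H1-C1 and O3-H3 break, while H1-C9 and H3-O2 form. C1-O3 rises to a double bond and C9-O2 drops to a single bond. So H1 moves from C1 to C9, and H3 moves from O3 to O2. Quick count of hydrogens: C1 has three on the left and two on the right, C9 has one on the left and two on the right, and O2 has none on the left and the former H3 on the right. No carbon-carbon bond is touched, and no drawn bond of the ester group changes.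

Conventions first: what follows is electronic energy at B3LYP-D3(BJ)/def2-SVP in the gas phase wherever nothing else is named, with each barrier counted from the complex of the two partners. One more for these notes: by bond order is meant the Wiberg bond order in the IAO basis, by charge the IAO charge.

Take H1 and H3 with their four bonds: 2% into the stretch of the path in which the bonds change, the electronic energy at B3LYP-D3(BJ)/def2-SVP in the gas phase stands at 11.1 kcal/mol above the complex of the two partners; H1-C9 is 1.90 Å long (bond order 0.05), H3-O2 is 1.63 Å long (0.11), H1-C1 is 1.11 Å long (0.90), O3-H3 is 0.98 Å long (0.76).

Where on the way does the transition state lie? The transition state lies at 44% of the stretch of the path in which the bonds change.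

How high is it? The calculation finds a 31.3 kcal/mol barrier in electronic energy above the complex of the two partners at B3LYP-D3(BJ)/def2-SVP in the gas phase. Right beside it goes a 37.6 kcal/mol barrier in electronic energy above the complex of the two partners at ωB97M-V/def2-TZVP//B3LYP-D3(BJ)/def2-SVP in the gas phase.

How far have the bond changes come there? Judged by how far the bond changes have come at the transition state, 51% on average (under 40% early, over 60% late), the transition state is central; the per cent of the stretch says where it lies on the way, which is another measure.

Do the two bonds that break, O3-H3 and H1-C1, change together or one after the other? Along the path O3-H3 and H1-C1 change together.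

And how do all four bonds stand against one another at the transition state? H1-C9, H3-O2, H1-C1 and O3-H3 are about equally far along at the transition state.

The path runs in one stage.

Now H1 and H3 again, with the same four bonds: 99% into the stretch of the path in which the bonds change, the electronic energy at B3LYP-D3(BJ)/def2-SVP in the gas phase stands at 14.5 kcal/mol above the complex of the two partners; H1-C9 is 1.11 Å long (bond order 0.88), H3-O2 is 0.98 Å long (0.78), H1-C1 is 1.88 Å long (0.06), O3-H3 is 1.71 Å long (0.09).

The point at 99% of that stretch is not the path's end: its energy stands 7.0 kcal/mol above the minimum at the product end of the path. For the step as drawn, the calculation has a 7.5 kcal/mol reaction energy in electronic energy between the minima at the two ends of the path at B3LYP-D3(BJ)/def2-SVP in the gas phase.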